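Question: in the step `Br[C:4]#[N+:7][O-:2].C[C@H](Br)[CH:3]=[O:1]>>C[C@H](Br)[C@@H:3]1[O:2][N:7]=[C:4](Br)[O:1]1`, which bonds change, between which labelled atoms, and what sits at those atoms?

The bonds change in a ring of five reacting atoms at the saddle point: C4, N7, O2, C3 and O1, closed through the two contacts C4-O1 and O2-C3. As drawn, from left to right, this step is a 1,3-dipolar cycloaddition of a nitrile oxide to a carbonyl group.

One molecule, `[O-:2][N+:7]#[C:4]Br`, is the nitrile oxide, drawn as a chain of bromine, C4, N7 and O2. C4 carries the bromine and is joined to N7 by a triple bond. N7 bears a formal positive charge and is joined by a single bond to O2, which bears a formal negative charge. C4 and O2 are the two ends of this three-atom unit, and each finds its partner in the other molecule.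

The other molecule, `C[C@H](Br)[CH:3]=[O:1]`, is an aldehyde. Its carbonyl group is the pair C3 and O1, joined by a double bond. C3 also bears one hydrogen and the neighbouring carbon of the chain. That neighbouring carbon is a stereocentre with a bromine, a methyl group and a hydrogen; none of its bonds is among those that change, and its drawn configuration is the same on both sides of the arrow.

Two bonds form: C4-O1 joins the end carbon of the nitrile oxide to the carbonyl oxygen, and O2-C3 joins the end oxygen of the nitrile oxide to the carbonyl carbon. C4-N7 drops from a triple to a double bond. O1-C3 drops to a single bond.

The product, `C[C@H](Br)[C@@H:3]1[O:2][N:7]=[C:4](Br)[O:1]1`, has a new ring of five atoms with one carbon-nitrogen double bond and no formal charges; C4 now bears bromine, O1 and N7, and C3, a new stereocentre, bears O1, O2, its hydrogen and the side chain.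

Counted from the separated molecules; in this class two molecules meet at the saddle point; all at B3LYP-D3(BJ)/def2-SVP, geometries and harmonic frequencies too, as ideal gases at 298.15 K and 1 atm each. A Gibbs free energy of activation adds to the electronic barrier the changes in zero-point energy, thermal enthalpy and, times minus the temperature, entropy. In electronic energy 8.8 kcal/mol, in free energy 21.5 kcal/mol: this reaction's correction comes to +12.7 kcal/mol. The entropy term alone comes to +12.8 kcal/mol: at the saddle point two molecules move as one unit, and free motion has turned into vibration. In the 47 reactions counted for this class the median correction is +13.7 kcal/mol, four in five from +12.7 kcal/mol to +14.8 kcal/mol; here it lies at the lower end of that range. Among these reactions a correction of +13.7 kcal/mol brought the electronic barrier to the one in free energy, within a margin of 1.1 kcal/mol, in at least four cases in five. This reaction's own sum, 22.5 kcal/mol, misses the computed 21.5 kcal/mol by 1.0 kcal/mol: inside the margin.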